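On seeing `c1[n:8]c2n(nc(n2)-c2c(F)cc(Cl)cc2)c(n1)N.[CH3:5][Cl:7]>>n12c(nc(n2)-c2ccc(Cl)cc2F)[n+:8](cnc1N)[CH3:5].[Cl-:7]`, the forecaster thought of two neutral molecules turning into a charge-separated pair.

The drawing shows a substitution of halide by the ring nitrogen of a pyridine-type ring.

The forecaster reasoned that N8 would attack C5 from the back and expel chloride. It reasoned that the separating charges would be held only by their mutual attraction, and it expected a costly step.

How willing should N8 be to attack? The forecaster pictured N8 as a pyridine-like nitrogen with its lone pair in the ring plane. It expected the fused triazole ring and the second ring nitrogen to withdraw electron density, and it thought the fluoro-chloro aryl group would do so to a lesser degree. The forecaster concluded that N8 would be a weaker nucleophile than simple pyridine. Against this, the amino group should push density through the ring. The large polarizable ring system should also ease the building positive charge. The forecaster judged that these effects would roughly cancel, and it expected an electronic barrier near that of a pyridine.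

What should the free energy add? The forecaster reasoned that bringing two separate molecules together at one atmosphere would cost entropy, and it reasoned that this cost would come on top of the electronic barrier.

How long should the two changing bonds be? The forecaster reasoned that the step would be strongly uphill and that chloride would have to be nearly expelled before the charge paid off. It expected C5-Cl7 to be stretched well beyond its normal length. It expected N8-C5 to be fairly short, though clearly longer than a finished bond to a methyl group.

What is the barrier, then?

Both geometries and energies were obtained with a neural network potential, OrbMol v2.

For what follows, gas-phase free energy (298 K and 1 atm, low modes after Grimme) is meant, measured from the separate molecules, unless said otherwise. The computation returns a barrier of 48.5 kcal/mol. The blind forecast of 39.0 kcal/mol for the barrier ended up 9.5 kcal/mol too low. The path started from a single initial conformer.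

How far have the two bonds changed at the saddle point? Wiberg bond orders and charges were taken from GFN2-xTB. The two changing bonds show N8-C5 with a bond order of 0.53 at the saddle point and C5-Cl7 with a bond order of 0.37.

The forming bond comes next, with N8-C5 at 1.48 Å at the product end and N8-C5 measuring 1.81 Å in the transition structure. The forecast of 1.95 Å for N8-C5 ended up 0.14 Å too long.

The breaking bond remains, with C5-Cl7 of length 1.79 Å at the reactant end of the path and C5-Cl7 measuring 2.44 Å at the saddle. The guess of 2.40 Å for C5-Cl7 proved 0.04 Å too short. The potential was fitted to ωB97M-V with def2-TZVPD.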